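`C/[N+:2]([CH2-:7])=[CH:5]\c1ccc(F)cc1.Cl[C:3]#[CH:9]>>C[N:2]1[CH2:7][C:3](Cl)=[CH:9][C@@H:5]1c1ccc(F)cc1`

`C/[N+:2]([CH2-:7])=[CH:5]\c1ccc(F)cc1.OC[C:3]#[CH:9]>>C[N:2]1[CH2:7][C:3](CO)=[CH:9][C@H:5]1c1ccc(F)cc1`

One class holds both reactions shown: taken from left to right as drawn, either one is a 1,3-dipolar cycloaddition of an azomethine ylide to an alkyne.

The two reactions differ in one group, the substituent on C3: a chlorine atom in the chloro member, a hydroxymethyl group in the hydroxymethyl member. On the left-hand side of each reaction stand two molecules. One is the same azomethine ylide in both members: N2 carries a methyl group, a positive formal charge and a double bond to C5, C5 carries a fluorophenyl group, and C7 is a methylene end with a negative formal charge. The other is a terminal alkyne with the triple bond C9-C3, a hydrogen on C9 and the varied group on C3. On the right-hand side of each reaction stands one molecule, a five-membered ring of N2, C7, C3, C9 and C5 with no formal charges. The right-hand side has two bonds that the left-hand side has not, C5-C9 and C7-C3. C5-N2 is double on the left and single on the right, and C9-C3 is triple on the left and double on the right. No bond drawn on the left is gone entirely. C3 is an end of the new bond C7-C3 and of C9-C3, and the varied group stands directly on this atom on both sides. In the chloro member the chlorine is bound to C3; in the hydroxymethyl member the methylene carbon of the group is bound to C3, and the hydroxyl oxygen sits on that carbon.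

For both members the reaction energy is taken between the separate, relaxed molecules of the two sides, right-hand side less left-hand side; the reaction energies compared are electronic ones, for the gas phase; the four numbers rest on the structures optimised at B3LYP-D3(BJ)/def2-SVP; reaction energies are ranked with their signs, the more negative being the lower, and not ranked at 1.0 kcal/mol or less apart. For the reaction energy at B3LYP-D3(BJ)/def2-SVP the calculation returns -91.7 kcal/mol for the chloro member and -86.3 kcal/mol for the hydroxymethyl member: the chloro member is lower in reaction energy by 5.4 kcal/mol. At ωB97M-V/def2-TZVP the chloro member shows a reaction energy of -97.3 kcal/mol, the hydroxymethyl member one of -91.0 kcal/mol: a difference of 6.3 kcal/mol, and the chloro member lies lower. Run the hydroxymethyl member's reaction forwards and the chloro member's backwards, on paper: the energy of that exchange is the hydroxymethyl member's reaction energy less the chloro member's. On going from B3LYP-D3(BJ)/def2-SVP to ωB97M-V/def2-TZVP the reaction energy of the chloro member shifts by -5.6 kcal/mol, the one of the hydroxymethyl member by -4.7 kcal/mol; the difference between the two changes by 0.9 kcal/mol, from +5.4 kcal/mol to +6.3 kcal/mol. For this class the count runs over 876 pairs, which draw on 582 reactions: signs aside, the median is 3.6 kcal/mol for a reaction energy's shift and 0.9 kcal/mol for a difference's change, and 2.0 kcal/mol bounds the change in eight pairs out of ten; a lower member can be named at B3LYP-D3(BJ)/def2-SVP in 763 pairs: at ωB97M-V/def2-TZVP the same member is lower in 737, the other in 1, and the call is too close in 25; this pair is one of the pairs counted for the class. If a pair is a new one of this class, the difference at B3LYP-D3(BJ)/def2-SVP serves as the estimate at ωB97M-V/def2-TZVP, to within 2.0 kcal/mol eight times out of ten; in 737 of the 763 ranked pairs the lower member stays the same; one reaction energy alone shifts by 3.6 kcal/mol in the median, at least double the 0.9 kcal/mol of a difference; what is measured is the change of level, not the error of either level. Held against that rule, this pair's difference changes by 0.9 kcal/mol, within the rule's 2.0 kcal/mol; and the chloro member keeps the lower reaction energy from B3LYP-D3(BJ)/def2-SVP to ωB97M-V/def2-TZVP.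

How often such an estimate holds was counted on some computed cases of the class; for further cases it may hold less often.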